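`CC(=O)O[C:3]1=[CH:8][CH2:6][C:2](=O)[O:7][C@@H:1]1C`

The bonds that have to break are C6-C2 and C1-O7, both in the ring of the reaction as drawn: `CC(=O)O[C:3]1=[CH:8][CH2:6][C:2](=O)[O:7][C@@H:1]1C>>CC(=O)O/[C:3]([CH:8]=[CH2:6])=[CH:1]\C.O=[C:2]=[O:7]`. The step drawn here, read from left to right, is a retro-hetero-Diels-Alder loss of carbon dioxide from a 3,6-dihydro-2-pyranone to a diene. The reactant is a six-membered cyclic ester with an acetoxy group and a methyl group on its ring. Read from the ring oxygen, O7 is bonded to the carbonyl carbon C2, C2 to the methylene carbon C6, C6 to C8, C8 by a double bond to C3, C3 to C1, and C1 back to O7. C3 bears the acetoxy group and C8 one hydrogen, while C1 bears the methyl group and one hydrogen and is a stereocentre. The product side holds two molecules. One is carbon dioxide, built from C2, O7 and the carbonyl oxygen on C2. The other is an open-chain diene with a methylene end at C6, the acetoxy group on C3 and the methyl group on C1, which is now an alkene carbon and a stereocentre no longer. No new bond joins a fresh pair of atoms. C6-C8 rises to a double bond, C3-C1 rises to a double bond, O7-C2 rises to a double bond, and C8-C3 drops to a single bond. Each reaction energy is taken between the separate, relaxed molecules of the two sides; the energies are electronic, in the gas phase; the geometries come from B3LYP-D3(BJ)/def2-SVP and stay the same at both levels. This step's reaction energy is -2.6 kcal/mol at B3LYP/def2-SVP and 1.5 kcal/mol at B3LYP-D3(BJ)/def2-SVP: the reaction energy shifts by +4.1 kcal/mol; so the reaction energy changes sign with the level. Over 492 counted steps of this class, the shift has a median of +4.3 kcal/mol, eight of ten from +3.6 kcal/mol to +5.9 kcal/mol; this step is among those counted and lies inside that span. As to a further step of the class, the class's rule gives that step's reaction energy at B3LYP-D3(BJ)/def2-SVP as the one at B3LYP/def2-SVP plus 4.3 kcal/mol, with a margin of 1.6 kcal/mol, that span's farthest reach from its median; it is the shift's spread that the margin measures: how near either level comes to the true value is another matter. On this step: -2.6 kcal/mol plus 4.3 kcal/mol gives 1.7 kcal/mol, where B3LYP-D3(BJ)/def2-SVP gives 1.5 kcal/mol; the two values lie 0.2 kcal/mol apart, inside the margin.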